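`C[CH:5]=[C:9]=O.C[Si](C)(C)OC[CH:1]=[O:8]>>C[Si](C)(C)OC[C@@H:1]1[C@@H:5](C)[C:9](=O)[O:8]1`

`O=[C:9]=[CH:5]F.C[Si](C)(C)OC[CH:1]=[O:8]>>C[Si](C)(C)OC[C@H:1]1[C@H:5](F)[C:9](=O)[O:8]1`

Taken from left to right as drawn, each of the two reactions is a [2+2] cycloaddition of a ketene with a carbonyl compound to a beta-lactone.

Both reactions have the same aldehyde on the left-hand side, `C[Si](C)(C)OC[CH:1]=[O:8]`, which brings its carbonyl carbon C1 and its carbonyl oxygen O8 to the change. Beside it stands a ketene: `C[CH:5]=[C:9]=O` in the methyl member and `O=[C:9]=[CH:5]F` in the fluoro member, each with a terminal carbon C5 and a central carbon C9. The right-hand side of each reaction holds a single molecule, a beta-lactone: `C[C@H:5]1[C:9](=O)[O:8][C@@H:1]1CO[Si](C)(C)C` in the methyl member and `C[Si](C)(C)OC[C@@H:1]1[O:8][C:9](=O)[C@H:5]1F` in the fluoro member. Its ring is four-membered. In that ring, C1 is bonded to C5 and O8, and C9 is bonded to C5 and O8. The right-hand side has two bonds that the left-hand side lacks, C5-C1 and C9-O8. Neither side loses a connection between two atoms outright: C5-C9 drops to a single bond, and C1-O8 drops to a single bond. The one group that is changed is the substituent on C5, a methyl group in the methyl member and a fluorine atom in the fluoro member. On the left-hand side it sits on the ketene carbon C5, an atom whose bonds change; on the right-hand side it sits on that atom again, now a ring carbon between C1 and C9.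

The four numbers rest on the structures optimised at B3LYP-D3(BJ)/def2-SVP; neither the kind of energy nor the medium changes: each number is an electronic reaction energy in the gas phase; two reaction energies within 1.0 kcal/mol of each other are too close to call; otherwise the more negative one is named as the lower; right-hand side less left-hand side, taken between the separate, relaxed molecules of the two sides: that is either member's reaction energy.

At M06-2X/def2-TZVP the reaction energy of the methyl member is -35.4 kcal/mol and that of the fluoro member -46.5 kcal/mol, so that the fluoro member lies 11.1 kcal/mol lower.

The reaction energies at ωB97M-V/def2-TZVP are -37.3 kcal/mol (the methyl member) and -47.8 kcal/mol (the fluoro member): the fluoro member is lower in reaction energy by 10.5 kcal/mol.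

The difference, the fluoro member's reaction energy less the methyl member's, is what a formal exchange would cost or give: the fluoro member's reaction forwards together with the methyl member's backwards.

The methyl member's reaction energy shifts by -1.9 kcal/mol between M06-2X/def2-TZVP and ωB97M-V/def2-TZVP; the fluoro member's shifts by -1.3 kcal/mol; the difference between the two changes by 0.6 kcal/mol, from -11.1 kcal/mol to -10.5 kcal/mol.

The count for this class covers 461 pairs built from 357 reactions: this change of level shifts a reaction energy by 1.6 kcal/mol and the difference within a pair by 0.3 kcal/mol, median sizes; in eight pairs out of ten the difference changes by at most 0.5 kcal/mol; for the 388 pairs that can be ranked at M06-2X/def2-TZVP, the ranking at ωB97M-V/def2-TZVP is the same in 384, reversed in none and too close to call in 4; this pair was itself counted for the class.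

If a pair is a new one of this class, carry the difference at M06-2X/def2-TZVP over unchanged; eight times out of ten the difference at ωB97M-V/def2-TZVP lies within 0.5 kcal/mol of that; of the 388 ranked pairs the ranking survives in 384; for a single reaction energy the median shift is 1.6 kcal/mol: at least twice a difference's 0.3 kcal/mol; whether either level is right in itself, these counts do not say.

This pair's own difference changes by 0.6 kcal/mol between the two settings, outside the rule's 0.5 kcal/mol; the ranking is the same both times: the fluoro member lies lower at M06-2X/def2-TZVP and at ωB97M-V/def2-TZVP.

How often such an estimate holds was counted on some computed cases of the class; for further cases it may hold less often.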